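Start with the drawing of `CC(=O)N[C@H]1C[C@@H:6]2[CH:7]=[N:4][C@@:8]1(C)[N:3]=[N:9]2`. What sits on the reacting atoms? C8 carries a methyl group, and the ring carbon next to it carries the acetamido group. C6 carries one hydrogen and has a ring methylene beside it. C7 also carries one hydrogen and is joined to N4 by the imine double bond. N3 and N9 form an azo bridge between C8 and C6. Now you can read off the change. C8-N3 and N9-C6 break, and N3-N9 rises to a triple bond and leaves as dinitrogen. C8-N4 rises to a double bond, C6-C7 rises to a double bond, and C7-N4 drops to a single bond. What remains is `CC(=O)N[C@H]1CC=CN=C1C`.

What would you expect from the structures alone? The forecaster reasoned that the azo bridge would need only one step in bond order to reach the triple bond. It expected the stability of dinitrogen to be felt already at the transition state. It also expected the electrons released at C6 and C8 to flow into the imine between them, and that the conjugated array would ease the barrier further. The forecaster argued that the formation of dinitrogen would dominate the reaction energy. It reasoned that the new conjugation and the freedom of the leaving molecule would add to that gain, but it was mistaken to count that freedom, which is an entropy effect and does not enter the electronic reaction energy.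

Before any number, you need the convention: what follows is electronic energy at ωB97M-V/def2-TZVP on geometries from B3LYP-D3(BJ)/def2-SVP in the gas phase wherever nothing else is named, with each barrier counted from the reactant at its lowest located minimum. So how high is the barrier? The calculation finds a 10.4 kcal/mol barrier in electronic energy above the reactant at its lowest located minimum at ωB97M-V/def2-TZVP//B3LYP-D3(BJ)/def2-SVP in the gas phase. The blind forecast of 18.0 kcal/mol for the barrier in electronic energy above the reactant at its lowest located minimum at ωB97M-V/def2-TZVP//B3LYP-D3(BJ)/def2-SVP in the gas phase came out 7.6 kcal/mol too high.

That is one number for this saddle point, and you can quote others. What does zero-point energy do? You are left with an 8.6 kcal/mol barrier in electronic energy with zero-point energy above the reactant at its lowest located minimum at ωB97M-V/def2-TZVP//B3LYP-D3(BJ)/def2-SVP in the gas phase.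

What is the enthalpy of activation? It is the heat content of the transition state minus that of the reactant, with vibrational and thermal energy counted in. For this step you read an 8.9 kcal/mol barrier in enthalpy above the reactant at its lowest located minimum at ωB97M-V/def2-TZVP//B3LYP-D3(BJ)/def2-SVP in the gas phase.

Free energy comes next, and you get an 8.2 kcal/mol barrier in free energy (harmonic, 1 atm) above the reactant at its lowest located minimum at ωB97M-V/def2-TZVP//B3LYP-D3(BJ)/def2-SVP in the gas phase. And the treatment of the low modes? It leaves you with an 8.3 kcal/mol barrier in free energy (low modes after Grimme, 1 atm) above the reactant at its lowest located minimum at ωB97M-V/def2-TZVP//B3LYP-D3(BJ)/def2-SVP in the gas phase. Now take the molar standard state, and you have an 8.3 kcal/mol barrier in free energy (low modes after Grimme, 1 M) above the reactant at its lowest located minimum at ωB97M-V/def2-TZVP//B3LYP-D3(BJ)/def2-SVP in the gas phase. Its harmonic counterpart is an 8.2 kcal/mol barrier in free energy (harmonic, 1 M) above the reactant at its lowest located minimum at ωB97M-V/def2-TZVP//B3LYP-D3(BJ)/def2-SVP in the gas phase.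

Last, what about the whole step? It carries a -34.7 kcal/mol reaction energy in electronic energy between the separate, relaxed molecules of the two sides at ωB97M-V/def2-TZVP//B3LYP-D3(BJ)/def2-SVP in the gas phase. The blind forecast of -45.0 kcal/mol for the reaction energy in electronic energy between the separate, relaxed molecules of the two sides at ωB97M-V/def2-TZVP//B3LYP-D3(BJ)/def2-SVP in the gas phase came out 10.3 kcal/mol too low.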